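A pyrazole ring and a quinoline form the core of `O=C(N/C(N)=N\[H])c1c[n:2][n:3]([c:5]1[CH2:8]CC)-[c:9]1[c:7]2c(ncc[cH:6]2)cc[cH:1]1`, and a single bond, N3-C9, joins them, running from a ring nitrogen of the pyrazole to a carbon in the carbocyclic half of the quinoline. What happens here is a turn about the bond linking two aromatic rings, through the plane. The other groups ride along: the pyrazole carries a propyl chain on C5, and the ring carbon bonded to C5 bears a carbonyl group whose nitrogen leads on to a guanidine unit. Both energies and geometries were produced by OrbMol v2, which is a neural network potential. The drawing gives each ring a pair of edges: of the four atoms beside the axis, C5 bears a methylene carbon, N2 is bare, C7 belongs to a fused ring and C1 bears a hydrogen.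

A choice of passage therefore lies open, and the drawing alone leaves several matters unsettled. Which edge meets which on the way across? How far do the ring planes come into line? Which contacts are tightest at the top, and what does the axis itself do? How much energy does the crossing cost, and does the finish lie level with the outset?

At the top C5 faces C1 and N2 faces C7. The passage with C5 facing C7 was not computed. At the top the angle between the two ring planes comes to 2°; it is about 70° at the outset and about 75° at the finish. In the drawing, H8 sits on the methylene carbon of the propyl chain and H1 on C1. On the edge where C5 faces C1, the closest contact at the top is H8···H1 at 1.80 Å. On the opposite edge, H6 sits on the carbon of the nitrogen-bearing quinoline ring that is bonded to C7. At the top, where N2 meets C7, N2···H6 is down to 2.06 Å. The torsion C5-N3-C9-C7 is -176° at the top. The frame around the axis can be followed as well. At the outset the angle C5-N3-C9 is 127°, at the top 131°, at the finish 127°. N3-C9 goes from 1.43 Å through 1.44 Å at the top to 1.43 Å.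

The energies come from the same calculation as these geometries. The potential imitates ωB97M-V/def2-TZVPD. They are read at the same stationary points, and the comparison runs along the single path described above. The scale is gas-phase electronic energy, from the starting form, except where stated. The path carries a 12.8 kcal/mol barrier in electronic energy and a free energy barrier of 14.1 kcal/mol at 298 K (low modes treated after Grimme). The path began from a single initial conformer. The end lies at 0.6 kcal/mol in electronic energy against the start, which counts as level. In free energy at 298 K the end lies at 0.4 kcal/mol against the start.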